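How high is the barrier in `COC(=O)[C:2]1=[CH:8][CH:6]=[CH:4]C1.FC[CH:3]=[O:7]>>COC(=O)[C@@:2]12C[C@@H:4]([CH:6]=[CH:8]1)[O:7][C@H:3]2CF`, and how does its transition state look?

The forecaster's first thought on seeing the structures was that the electronic pairing would be poor. Let us put names to the molecules, and then follow that thought through. The step drawn here, read from left to right, is a hetero-Diels-Alder reaction of a diene with a heterodienophile. Partner A is `COC(=O)[C:2]1=[CH:8][CH:6]=[CH:4]C1`, which bears C2, C4, C6 and C8, and partner B is `[O:7]=[CH:3]CF`, which bears C3 and O7. In the drawing, C2 carries the ester group and C3 carries the fluoromethyl group. Two bonds form, C2-C3 and C4-O7. C3-O7 drops to a single bond, C2-C8 drops to a single bond, C6-C4 drops to a single bond and C8-C6 rises to a double bond.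

The forecaster reasoned that the ester group on C2 would pull density out of the diene. It reasoned that the fluoromethyl group would drain the carbonyl of partner B further. Neither partner should then be a good donor for the other. The forecaster expected a carbonyl partner to add sluggishly, and it judged that this mismatch and the entropic cost of joining two molecules would push the free-energy barrier up.

For the lengths, the forecaster expected two quite different forming bonds. It thought the oxygen lone pairs and the short, strong carbonyl pi bond would resist the approach to O7. It reasoned that C3 was the electrophilic site and that the diene end would reach it sooner. C2-C3 should be the clearly shorter bond at the saddle point, and C4-O7 should stay clearly longer. The forecaster concluded that one bond advanced and the other only beginning would put the transition state around the middle of the path.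

Now let us turn to the calculation. Here unless something else is named, an energy here is a free energy (harmonic, 1 M) at ωB97M-V/def2-TZVP on geometries from B3LYP-D3(BJ)/def2-SVP in the gas phase and a barrier is counted from the separated molecules. Between the two ends of the step lies a 5.8 kcal/mol reaction energy in free energy (harmonic, 1 M) between the separate, relaxed molecules of the two sides at ωB97M-V/def2-TZVP//B3LYP-D3(BJ)/def2-SVP in the gas phase. Next comes the barrier itself. In the calculation, keeping the structures of the saddle point and of the minima on both sides as B3LYP-D3(BJ)/def2-SVP gave them, the barrier in free energy (harmonic, 1 M) above the separated molecules in the gas phase is 27.7 kcal/mol at B3LYP-D3(BJ)/def2-SVP, 30.8 kcal/mol at M06-2X/6-311+G(d,p), 32.4 kcal/mol at M06-2X/def2-TZVP, 35.4 kcal/mol at ωB97X-D/def2-TZVP and 31.7 kcal/mol at ωB97M-V/def2-TZVP. The blind forecast of 31.0 kcal/mol for the barrier in free energy (harmonic, 1 M) above the separated molecules at ωB97M-V/def2-TZVP//B3LYP-D3(BJ)/def2-SVP in the gas phase lies 0.7 kcal/mol under the calculated value and counts as a hit.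

What does it take to reach the saddle point? Here the electronic distortion energy of partner B at B3LYP-D3(BJ)/def2-SVP in the gas phase, 14.3 kcal/mol, is smaller than that of partner A, 24.4 kcal/mol. Against that stands an electronic interaction energy of -25.5 kcal/mol between the two distorted partners at the transition state at B3LYP-D3(BJ)/def2-SVP in the gas phase. As for the frontier orbitals, the gap from the HOMO of partner A to the LUMO of partner B at B3LYP-D3(BJ)/def2-SVP, 5.1 eV, is smaller than the gap from the HOMO of partner B to the LUMO of partner A at B3LYP-D3(BJ)/def2-SVP, 5.8 eV.

Let us look at the geometry next. The transition state is endo, with the ester carbonyl group s-trans to the C2-C8 double bond, and its reacting atoms form a ring of six. The optimised structure has C2-C3 measuring 2.02 Å at the transition state. The forecast of 2.05 Å for C2-C3 is 0.03 Å longer than the calculated value and counts as a hit. The same structure has C4-O7 measuring 1.96 Å. The forecast of 2.35 Å for C4-O7 is 0.39 Å longer than the calculated value. The guess that C2-C3 would be the clearly shorter bond does not hold: the two are close in length, with C4-O7 slightly the shorter.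

To see how far each bond has come, we need one convention: charges are IAO charges and bond orders are Wiberg bond orders in the IAO basis, at B3LYP-D3(BJ)/def2-SVP. The two forming bonds stand at a bond order of 0.47 for C2-C3 at the transition state and a bond order of 0.40 for C4-O7. In the diene the calculation has a bond order of 1.52 for C8-C6, a bond order of 1.28 for C2-C8 and a bond order of 1.33 for C6-C4. The carbonyl of partner B stands at a bond order of 1.38 for C3-O7. C2-C3 has made 51% of its change in bond order, and C4-O7 has made 44% of its change in bond order. On average the two forming bonds stand at 48% of their change in bond order, with a synchronicity of 0.93 at the transition state. The path runs in one stage. On the place of the saddle point along the path, the blind forecast that the transition state would be central holds: the saddle point is central.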